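In `C1CC1/[CH:2]=[S+:1]/[O-:6].COC(=O)C[C:4]#[CH:8]>>COC(=O)C[C:4]1=[CH:8][O:6][S:1][C@@H:2]1C1CC1` the bonds to make are C2-C4, from the sulfine carbon to the ester-side alkyne carbon, and O6-C8, from the sulfine oxygen to the end carbon of the alkyne; no bond is drawn as breaking outright. The step drawn here, read from left to right, is a 1,3-dipolar cycloaddition of a sulfine (a thiocarbonyl oxide) to an alkyne. This sulfine has two forms, and this step starts from the one with the larger group on carbon across from the oxygen; its barrier and reaction energy count from that form alone. On the sulfine, C2 carries one hydrogen and a cyclopropyl group and is double-bonded to S1. S1 bears O6, and the drawing puts a formal plus charge on S1 and a formal minus charge on O6. On the alkyne, C8 carries one hydrogen, while C4 carries a methylene group that links to the methyl ester. C2-S1 drops to a single bond. C4-C8 is drawn triple in the alkyne and double in the product. The product is a neutral five-membered ring of C2, C4, C8, O6 and S1, with no formal charges left. C2 is a stereocentre there, drawn as one configuration, bearing S1, C4, the cyclopropyl group and its hydrogen. Every structure stays as optimised in the gas phase; a solvent model changes the energy alone; the zero of every barrier is the separated molecules; one level serves throughout, B3LYP-D3(BJ)/def2-SVP, and the energies are electronic. For this step the calculation gives a barrier of 9.9 kcal/mol in the gas phase and of 12.7 kcal/mol in a conductor-like polarizable continuum model of toluene, a shift of +2.8 kcal/mol with the change of medium. With 695 steps of this class counted, the shifts centre on a median of +1.7 kcal/mol, with eight of ten inside +0.9 kcal/mol to +2.3 kcal/mol; this step, itself counted, lies above that span. As for a further step of this class, the class's rule gives that step's barrier in the conductor-like model of toluene as the one in the gas phase plus 1.7 kcal/mol; the margin that goes with the estimate is 0.8 kcal/mol, the span's greatest distance from the median; no error of a continuum model is in that margin, only the spread of the shift. With this step's own numbers the rule reads 9.9 kcal/mol plus 1.7 kcal/mol, or 11.6 kcal/mol, while the conductor-like model of toluene gives 12.7 kcal/mol; the two lie 1.1 kcal/mol apart, outside the margin; without the 1.7 kcal/mol of the rule the gap is 2.8 kcal/mol. A basis as small as def2-SVP describes oxidised sulfur poorly. B3LYP-D3(BJ)/def2-SVP puts this step's gas-phase barrier too low: on the same geometries ωB97M-V/def2-TZVP gives 20.7 kcal/mol.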